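I start with the drawing: `CC(=O)N1[CH2:9][CH:4]=[C:6](c2ccoc2)[CH2:1]1>>CC(=O)n1[cH:9][cH:4][c:6](-c2ccoc2)[cH:1]1.[H][H]`. The ring nitrogen carries an acetyl group. C9 and C1 both sit on that nitrogen. H9 sits on C9 and H1 sits on C1. C6 carries the furan ring, and C4 stands between C9 and C6. So the five-membered ring holds one double bond, C4-C6, and the reacting hydrogens stand on the two carbons at the nitrogen.

Two bonds must break, C9-H9 and C1-H1, and one must form, H9-H1. C9-C4 and C6-C1 gain double-bond character, and C4-C6 drops to a single bond. The ring ends as a pyrrole.

The step drawn here, read from left to right, is a loss of dihydrogen from a five-membered ring (a 1,4-elimination across the ring).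

What height comes from that? The forecaster reasoned that two strong bonds to hydrogen must stretch a long way before the short new bond starts to compensate. It reasoned that the two hydrogens must also come close together on one face of the ring. The forecaster expected the nitrogen lone pair to weaken the neighbouring bonds to hydrogen a little. It expected the furyl group to lower the barrier slightly through conjugation.

And the balance of the whole step? The forecaster thought the acetyl group should reduce the gain in the product by sharing the lone pair with its carbonyl. The forecaster concluded that the aromatic gain should roughly offset the bonds traded away, and that the furyl conjugation should tip the step slightly downhill.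

Now I need an energy. What follows is electronic energy at ωB97M-V/def2-TZVP on geometries from B3LYP-D3(BJ)/def2-SVP in the gas phase, with each barrier counted from the reactant at its lowest located minimum, wherever nothing else is named. I commit to that count first. The climb comes to a barrier that comes to 62.0 kcal/mol in electronic energy above the reactant at its lowest located minimum at ωB97M-V/def2-TZVP//B3LYP-D3(BJ)/def2-SVP in the gas phase. The blind forecast of 44.0 kcal/mol for the barrier in electronic energy above the reactant at its lowest located minimum at ωB97M-V/def2-TZVP//B3LYP-D3(BJ)/def2-SVP in the gas phase lies 18.0 kcal/mol under the calculated value.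

Next I ask where the count starts. The minimum at the reactant end of the path is a starting point of its own. From there I get a barrier that comes to 60.6 kcal/mol in electronic energy above the minimum at the reactant end of the path at ωB97M-V/def2-TZVP//B3LYP-D3(BJ)/def2-SVP in the gas phase.

I keep the structures and change the level. Level after level on the same structures (the saddle point and the minima on both sides, from B3LYP-D3(BJ)/def2-SVP), the barrier in electronic energy above the reactant at its lowest located minimum in the gas phase reads 59.2 kcal/mol at B3LYP-D3(BJ)/def2-SVP, 63.7 kcal/mol at B3LYP/6-31G(d), 63.5 kcal/mol at M06-2X/def2-TZVP, 59.1 kcal/mol at PBE0-D3(BJ)/def2-TZVP and 62.0 kcal/mol at ωB97M-V/def2-TZVP. I take three of them in turn, each against the geometry's own level. From B3LYP-D3(BJ)/def2-SVP to B3LYP/6-31G(d)//B3LYP-D3(BJ)/def2-SVP the barrier, counted from the reactant at its lowest located minimum, rises by 4.5 kcal/mol; both barriers are in electronic energy in the gas phase. Next, from B3LYP-D3(BJ)/def2-SVP to M06-2X/def2-TZVP//B3LYP-D3(BJ)/def2-SVP the barrier, counted from the reactant at its lowest located minimum, rises by 4.3 kcal/mol; both barriers are in electronic energy in the gas phase. Last, from B3LYP-D3(BJ)/def2-SVP to PBE0-D3(BJ)/def2-TZVP//B3LYP-D3(BJ)/def2-SVP the barrier, counted from the reactant at its lowest located minimum, moves by 0.1 kcal/mol: the two values count as about the same; both barriers are in electronic energy in the gas phase.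

Now I go to where the step leads. I read a reaction energy of 15.8 kcal/mol in electronic energy between the minima at the two ends of the path at ωB97M-V/def2-TZVP//B3LYP-D3(BJ)/def2-SVP in the gas phase. I also note a reaction energy of 14.6 kcal/mol in electronic energy between the minima at the two ends of the path at B3LYP-D3(BJ)/def2-SVP in the gas phase. I finish with a reaction energy of 18.6 kcal/mol in electronic energy between the separate, relaxed molecules of the two sides at ωB97M-V/def2-TZVP//B3LYP-D3(BJ)/def2-SVP in the gas phase. The blind forecast of -3.0 kcal/mol for the reaction energy in electronic energy between the separate, relaxed molecules of the two sides at ωB97M-V/def2-TZVP//B3LYP-D3(BJ)/def2-SVP in the gas phase lies 21.6 kcal/mol under the calculated value.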